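Which bonds change in the step `C[C:8](=[CH2:2])[CH2:1][S@@:5](C)=[N:4]C(=O)c1ccc(Br)cc1>>C[C:8]([CH2:2][N:4](C(=O)c1ccc(Br)cc1)[S:5]C)=[CH2:1]`, and what stands at the reacting atoms? The bond C2-N4 has to be made and the bond C1-S5 has to be broken. As drawn, from left to right, this step is a [2,3] rearrangement of an allyl sulfilimine to an N-allyl sulfenamide. The left side is one molecule, the sulfilimine. Its sulfur, S5, carries a methyl group, a single bond to C1 and a double bond to N4. The alkene of the chain is C2 and C8, with C2 a terminal methylene and a methyl group on C8. N4 bears an acyl group, a benzoyl group with a bromine para to the carbonyl. S5 is drawn with a defined configuration, and neither side shows a formal charge. The right side is also one molecule, the sulfenamide, in which N4 has three single bonds, with C2 as its new carbon partner. The sulfur-nitrogen bond, double on the left, is drawn single on the right, and S5 there has no stereo mark. C2-C8 drops to a single bond. C8-C1 rises to a double bond. C1 is now the terminal methylene of the alkene, and the chain is attached to nitrogen through C2, the end opposite to the one that held sulfur. The class is one in which one molecule becomes another; everything here is at B3LYP-D3(BJ)/def2-SVP in the gas phase, the geometries and harmonic frequencies too; each reaction energy is the difference between the reactant and the product, each at its lowest located minimum: what the product side has, less what the reactant side has. The correction of this step is +1.0 kcal/mol: its reaction energy is -22.4 kcal/mol in electronic energy and -21.4 kcal/mol with zero-point energy. Every vibration keeps some energy even at absolute zero, its zero-point energy, and the correction is the change of that energy; the number of molecules stays the same, so no free motion is traded for vibration: the correction comes from vibrations that have grown stiffer or softer. For the 17,607 computed steps of whatever class in which one molecule becomes another, the largest with 26 non-hydrogen atoms, the median of the corrections is 0.0 kcal/mol and four in five fall between -0.9 kcal/mol and +1.9 kcal/mol; for any such step of a class not counted here the rule by the count of molecules lets the electronic reaction energy stand as the estimate; margin 1.9 kcal/mol. Among 70 counted steps of this class the median correction is +1.1 kcal/mol; +0.6 kcal/mol to +1.3 kcal/mol holds four in five; this step's own correction lies inside that range. The class's rule gives a further step's reaction energy with zero-point energy as its electronic reaction energy plus 1.1 kcal/mol, and its margin is 0.5 kcal/mol, and at least four in five of the counted corrections lie that near the median; both margins are on the correction between the two kinds of energy, neither on the level's own error. Worked on this step, the rule by the count of molecules keeps -22.4 kcal/mol; the calculation has -21.4 kcal/mol; the two lie 1.0 kcal/mol apart, inside the count's margin of 1.9 kcal/mol. By the class's median, -22.4 kcal/mol plus 1.1 kcal/mol, the estimate for this step is -21.3 kcal/mol: a gap of 0.1 kcal/mol to the computed -21.4 kcal/mol, inside the class's margin of 0.5 kcal/mol; the nearer estimate is the class's. Oxidised sulfur needs a larger basis than def2-SVP. This step's electronic reaction energy is better taken from ωB97M-V/def2-TZVP, which on the same geometries gives -16.0 kcal/mol.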